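Start with the molecule as it sits at the reactant end of the path, every bond still as drawn: `[H]/N=[C:8](/C)[C@H:6](O)[C@@H:7](N)[OH:4]`. Three carbons stand in a row. C8 is the imine carbon and carries a methyl group. C6 is the middle carbon and carries a hydroxyl group. C7 is the end carbon and carries an amino group and the hydroxyl oxygen O4. The products are `N/[CH:7]=[CH:6]/O` and `[H]/N=[C:8](/C)[OH:4]`.

Reading one side against the other gives the list of changes. O4, with its hydrogen still on it, leaves C7 and ends up on C8. That means C7-O4 breaks and C8-O4 forms. The chain is cut between the middle carbon and the imine carbon, where C6-C8 breaks. C6-C7 rises to a double bond and stays behind in the fragment that holds the amino group and the remaining hydroxyl group. The atoms C6, C7, O4 and C8 close a ring of four atoms at the transition state.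

What is open? How high is the climb? Where on the path does the top lie? And do the bonds to oxygen and the bond between the carbons change in one go, or one after the other?

Two conventions are needed for reading what comes next: charges are IAO charges and bond orders are Wiberg bond orders in the IAO basis, and barriers are counted from the minimum at the reactant end of the path; unless something else is named they are given in electronic energy, in the gas phase, at B3LYP-D3(BJ)/def2-SVP.

The thing to look at near the start of the stretch is how close O4 stands to C8 while it is still held by C7. 2% into the stretch of the path in which the bonds change, the electronic energy at B3LYP-D3(BJ)/def2-SVP in the gas phase stands at 17.9 kcal/mol above the minimum at the reactant end of the path; C8-O4 is 2.23 Å long (bond order 0.06), C6-C8 is 1.55 Å long (0.94), C7-O4 is 1.53 Å long (0.85).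

Next, look at the same three bonds at the top of the profile, and ask where O4 now belongs and what holds the chain. In the calculation, the transition state comes at 49% of the stretch of the path in which the bonds change. 49% into the stretch of the path in which the bonds change, the electronic energy at B3LYP-D3(BJ)/def2-SVP in the gas phase stands at 62.9 kcal/mol above the minimum at the reactant end of the path; C8-O4 is 1.63 Å long (bond order 0.63), C6-C8 is 1.67 Å long (0.75), C7-O4 is 2.14 Å long (0.23).

That point also gives the height of the climb. For this route the calculation finds a 62.9 kcal/mol barrier in electronic energy above the minimum at the reactant end of the path at B3LYP-D3(BJ)/def2-SVP in the gas phase. Single-point energies on the same geometries give a 64.5 kcal/mol barrier in electronic energy above the minimum at the reactant end of the path at ωB97M-V/def2-TZVP//B3LYP-D3(BJ)/def2-SVP in the gas phase.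

This leaves the question of sequence, and the cut in the carbon chain is the bond to ask about. Set against the new bond to oxygen, along the path C8-O4 changes before C6-C8. Set against the old bond to oxygen, along the path C7-O4 changes before C6-C8.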